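On the left of `CC(=O)[N-:5][N+:7](C)=[CH2:9].N#CC[CH:2]=[CH2:6]>>CC(=O)[N:5]1[N:7](C)[CH2:9][C@@H:2](CC#N)[CH2:6]1`, an acetyl group sits on N5 and a methyl group on N7 of one molecule, and a cyanomethyl group sits on C2 of the other. As drawn, from left to right, this step is a 1,3-dipolar cycloaddition of an azomethine imine to an alkene.

The dipole, `CC(=O)[N-:5][N+:7](C)=[CH2:9]`, is neutral overall: N5 carries the formal negative charge and N7 the formal positive charge, and N7 is doubly bonded to C9, a methylene carbon. The alkene, `N#CC[CH:2]=[CH2:6]`, has a double bond between C2, which carries one hydrogen, and C6, its methylene end; its cyano group is attached to C2 through one methylene carbon. The right side is a single neutral molecule, `CC(=O)[N:5]1[N:7](C)[CH2:9][C@@H:2](CC#N)[CH2:6]1`, whose five-membered ring runs through N5, N7, C9, C2 and C6. Two bonds form: C9-C2 joins the methylene end of the dipole to the substituted carbon of the alkene, and N5-C6 joins the negatively charged nitrogen of the dipole to the methylene end of the alkene. As drawn, no bond breaks: C9-N7 drops to a single bond, and C2-C6 drops to a single bond. Neither formal charge remains on the product side. In the product, C2 is a stereocentre, bonded to C9, C6, the cyanomethyl group and one hydrogen.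

The geometries come from B3LYP-D3(BJ)/def2-SVP and stay the same at both levels; all energies are electronic energies in the gas phase; by reaction energy is meant the difference between the separate, relaxed molecules of the two sides. From B3LYP-D3(BJ)/def2-SVP to B3LYP-D3(BJ)/def2-TZVP this step's reaction energy goes from -47.6 kcal/mol to -39.3 kcal/mol, a shift of +8.3 kcal/mol. Over 238 counted steps of this class, the median shift is +8.8 kcal/mol and eight of ten fall between +8.0 kcal/mol and +10.1 kcal/mol; among those counted, this step lies inside that span. For a further step of this class, its reaction energy at B3LYP-D3(BJ)/def2-SVP plus 8.8 kcal/mol stands for the one at B3LYP-D3(BJ)/def2-TZVP, give or take 1.3 kcal/mol, that span's farthest reach from its median; such a margin covers the move from one level to the other and says nothing of the error left at the second. For this step the rule yields -47.6 kcal/mol plus 8.8 kcal/mol, that is -38.8 kcal/mol; the calculation at B3LYP-D3(BJ)/def2-TZVP has -39.3 kcal/mol, 0.5 kcal/mol away, inside the margin.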